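In `FC(F)[C:6]#[N+:2][S-:8].O=C/[CH:9]=[CH:4]/c1ccco1>>O=C[C@@H:9]1[S:8][N:2]=[C:6](C(F)F)[C@H:4]1c1ccco1` the bonds to make are C6-C4 and S8-C9. Nothing has to be cut outright. C6-N2 is drawn triple on the left and double on the right, and C4-C9 drops to a single bond. That is the whole list of changes, and anyone planning a ring synthesis can read it as two new single bonds paid for out of multiple bonds.

The left-hand partner is a nitrile sulfide. Read along it: a difluoromethyl group on C6, C6 tied to N2 by the triple bond, and N2 tied to S8 by a single bond, with a formal plus on N2 and a formal minus on S8. The right-hand partner is an unsaturated aldehyde: the formyl group stands on C9, the furan ring stands on C4, and C9 and C4 share the double bond, drawn trans.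

Which end of the three-atom chain goes to which alkene carbon? The product as drawn says it. C6 bonds to C4, the carbon with the furan ring, and S8 bonds to C9, the carbon with the formyl group. Follow the ring round: C9, S8, N2, C6, C4 and back to C9, five atoms in all. In the product no formal charges remain on N2 or S8: N2 is joined to S8 by a single bond and to C6 by a double bond, and S8 has two single bonds, one to N2 and one to C9. C9 and C4 each carry one hydrogen and are stereocentres in the drawn product. The difluoromethyl group stays on C6, and the furan ring and the formyl group come through untouched, so the product still has an aldehyde to work with.

At the saddle point between the two sides, the formyl group's C=O is s-cis to the reacting C4-C9 double bond. How high is that pass?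

Each number in a solvent rests on single points at the gas-phase geometries, in electronic energy at B3LYP-D3(BJ)/def2-SVP, and is set against the gas phase; the barrier is counted from the complex of the two partners; up to 0.5 kcal/mol counts as about the same. For this step the calculation gives a barrier of 8.2 kcal/mol in the gas phase. In acetonitrile the conductor-like model raises the barrier by 0.7 kcal/mol and SMD raises it by 1.3 kcal/mol. In toluene the conductor-like model raises the barrier by 0.3 kcal/mol and SMD raises it by 1.1 kcal/mol: the first counts as about the same as in the gas phase. In the conductor-like model the barrier comes out about the same in acetonitrile and in toluene: 0.4 kcal/mol apart. Charges are IAO charges. The labelled atoms are C6, N2 and S8 of the nitrile sulfide and C4 and C9 of the aldehyde partner, and at them C6-C4 and S8-C9 form, C6-N2 goes from triple to double, and C4-C9 drops to a single bond. The labelled atoms bear 0.20 e more charge, whatever its sign, at the transition state than at the reactant end of the path. Of every 100 steps computed alike whose labelled atoms bear over 0.10 e more charge, signs aside, at the transition state, acetonitrile in the conductor-like model lowers the barrier in 64, leaves it about the same in 21 and raises it in 15: this step is one of the 15 with the higher barrier; in SMD acetonitrile raises this step's barrier.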